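The question is how high the barrier is when `CC=C=O` dimerises to `C[C@H:3]1[C:7](=O)[C@@H:2](C)[C:1]1=O`, and what that number depends on. In each molecule a methyl group sits on the terminal carbon, C3 in one and C2 in the other, and next to it stands a carbon that carries only the oxygen, C1 and C7 respectively. Two bonds form, C3-C7 and C1-C2. C3-C1 drops to a single bond, and C2-C7 drops to a single bond. The product is a four-membered ring with its two carbonyl groups opposite each other and a methyl group on each of the other two ring carbons.

The forecaster reasoned that the central carbons would be the electrophilic sites and the methyl-bearing carbons the nucleophilic ones. It reasoned that one new bond would develop first with charge separation, and that the second would close later. The forecaster expected this polar path to avoid the symmetry problem of a synchronous closure. The forecaster expected the methyl groups to lower the barrier somewhat against the parent ketene. For the reaction energy, the forecaster argued that two weak cumulated pi bonds would be traded for two ordinary sigma bonds, and that the ketone carbonyl groups would be more stable than those of the ketene. The cost of closing the four-membered ring was thought to stand against this, but the net result should be clearly downhill.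

The level is ωB97M-V/def2-TZVP//B3LYP-D3(BJ)/def2-SVP in the gas phase and the energies are given in electronic energy, unless something else is named; a barrier is counted from the separated molecules. The calculation finds a 15.4 kcal/mol barrier in electronic energy above the separated molecules at ωB97M-V/def2-TZVP//B3LYP-D3(BJ)/def2-SVP in the gas phase. On the height of the saddle point, the blind forecast of 30.0 kcal/mol for the barrier in electronic energy above the separated molecules at ωB97M-V/def2-TZVP//B3LYP-D3(BJ)/def2-SVP in the gas phase was 14.6 kcal/mol too high. Between the two sides of the step lies a reaction energy of -30.0 kcal/mol in electronic energy between the separate, relaxed molecules of the two sides at ωB97M-V/def2-TZVP//B3LYP-D3(BJ)/def2-SVP in the gas phase. The blind forecast of -29.0 kcal/mol for the reaction energy in electronic energy between the separate, relaxed molecules of the two sides at ωB97M-V/def2-TZVP//B3LYP-D3(BJ)/def2-SVP in the gas phase was 1.0 kcal/mol too high, which counts as a hit.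

The first question is the kind of energy. Zero-point energy brings a 16.8 kcal/mol barrier in electronic energy with zero-point energy above the separated molecules at ωB97M-V/def2-TZVP//B3LYP-D3(BJ)/def2-SVP in the gas phase. Going from electronic energy to electronic energy with zero-point energy at B3LYP-D3(BJ)/def2-SVP in the gas phase raises the barrier, counted from the separated molecules, by 1.5 kcal/mol. The next kind gives a 16.1 kcal/mol barrier in enthalpy above the separated molecules at ωB97M-V/def2-TZVP//B3LYP-D3(BJ)/def2-SVP in the gas phase. Going from electronic energy to enthalpy at B3LYP-D3(BJ)/def2-SVP in the gas phase moves the barrier, counted from the separated molecules, by 0.7 kcal/mol, which counts as about the same.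

The free energy of activation is the free energy of the saddle point minus that of the separated molecules, at a stated temperature and standard state. Its first value is a 29.0 kcal/mol barrier in free energy (harmonic, 1 atm) above the separated molecules at ωB97M-V/def2-TZVP//B3LYP-D3(BJ)/def2-SVP in the gas phase. Going from electronic energy to free energy (harmonic, 1 atm) at B3LYP-D3(BJ)/def2-SVP in the gas phase raises the barrier, counted from the separated molecules, by 13.6 kcal/mol. A different treatment of the low modes leads to a 29.2 kcal/mol barrier in free energy (low modes after Grimme, 1 atm) above the separated molecules at ωB97M-V/def2-TZVP//B3LYP-D3(BJ)/def2-SVP in the gas phase. A change of standard state brings a 27.1 kcal/mol barrier in free energy (harmonic, 1 M) above the separated molecules at ωB97M-V/def2-TZVP//B3LYP-D3(BJ)/def2-SVP in the gas phase. Both changes at once give a 27.3 kcal/mol barrier in free energy (low modes after Grimme, 1 M) above the separated molecules at ωB97M-V/def2-TZVP//B3LYP-D3(BJ)/def2-SVP in the gas phase.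

The second question is the level of theory, with the geometries kept. On the geometries optimised at B3LYP-D3(BJ)/def2-SVP, the saddle point's and those of the minima on both sides, the barrier in electronic energy above the separated molecules in the gas phase comes to 11.3 kcal/mol at B3LYP-D3(BJ)/def2-SVP, 13.7 kcal/mol at B3LYP-D3(BJ)/def2-TZVP, 14.8 kcal/mol at ωB97X-D/6-311+G(d,p), 14.1 kcal/mol at ωB97X-D/def2-SVP and 15.4 kcal/mol at ωB97M-V/def2-TZVP. Each step away from the geometry's own level can be stated as a shift. In electronic energy in the gas phase, the change from B3LYP-D3(BJ)/def2-SVP to B3LYP-D3(BJ)/def2-TZVP//B3LYP-D3(BJ)/def2-SVP raises the barrier, counted from the separated molecules, by 2.4 kcal/mol. In electronic energy in the gas phase, the change from B3LYP-D3(BJ)/def2-SVP to ωB97X-D/def2-SVP//B3LYP-D3(BJ)/def2-SVP raises the barrier, counted from the separated molecules, by 2.8 kcal/mol. In electronic energy in the gas phase, the change from B3LYP-D3(BJ)/def2-SVP to ωB97X-D/6-311+G(d,p)//B3LYP-D3(BJ)/def2-SVP raises the barrier, counted from the separated molecules, by 3.5 kcal/mol.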